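A: Here is the molecule: `Cn1n[n:1][c:2]([NH:7][C:6](=[O:4])[c:8]2cc(=O)c3ccccc3[o:5]2)n1`.

B: Start at the methyl group, which sits on a nitrogen of the tetrazole ring. Walk round that ring to C2, its only carbon. From C2 the path leaves the ring for N7, which carries H7. N7 is bonded to C6, the carbonyl carbon bearing O4. C6 also holds C8, a carbon of the chromone, and the ring oxygen O5 is bonded to C8.

A: The moving part is C6-N7, then. No bond forms or breaks: this is a rotation about the bond from carbon to nitrogen in an N-aryl amide.

B: Yes, C2 and H7 swing about that axis, with O4 and C8 as the groups on its far end. The neural network potential OrbMol v2 yielded both energies and geometries.

A: Which group stands on the side of O4 at each end of the motion?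

B: The side of O4 is held by C2 in the starting form and by H7 in the final form.

A: Does H7 stay near O5 along the way?

B: H7···O5 stands at 3.3 Å at the top of the barrier, against 2.2 Å in the starting form and 3.7 Å in the final form.

A: What happens to the axis itself, and to the shape at N7?

B: C6-N7 is 1.37 Å in the starting form, 1.44 Å at the top of the barrier and 1.38 Å in the final form. The angle sum at N7 moves from 360° through about 340° at the top of the barrier to 359°.

A: How do the groups on N7 stand midway?

B: At the top of the barrier both groups on N7 lean toward O4, one on each face of the carbonyl plane. The torsion O4-C6-N7-H7 goes from about -175° in the starting form to 69° at the top of the barrier and to about 10° in the final form. The torsion angle O4-C6-N7-C2 reads -62° at the top of the barrier, against about 0° in the starting form and about -160° in the final form.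

A: Does the motion stay on that bond alone?

B: The neighbouring bonds join in. The group joined through C2-N7 turns as well, and C6-C8 turns as well on the way. The departure from flat about C2-N7 passes from about 65° through about 35° at the top of the barrier to about 20°.

A: And the bonds at C6?

B: C6-O4 passes from 1.21 Å through 1.20 Å at the top of the barrier to 1.21 Å. C6-C8 moves from 1.51 Å in the starting form to 1.50 Å at the top of the barrier and to 1.50 Å in the final form. OrbMol v2 was built to copy ωB97M-V with def2-TZVPD.

A: How high is the way over, and how do the two ends compare?

B: Barriers count from the starting form, as gas-phase electronic energy. The path crosses a saddle point 13.2 kcal/mol above the start. A single starting conformer underlies the barrier. End minus start is 0.1 kcal/mol, too little to call one the lower.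

A: Was any other way over looked for?

B: Just one of the two paths over the top was calculated.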